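`N[CH:5]([OH:3])[C:6](O)(O)[NH2:2]`

What does the drawing commit us to, and what does it leave open? C5 carries the hydroxyl oxygen O3, an amino group and one hydrogen. Its neighbour C6 carries the amino nitrogen N2 and two further hydroxyl groups, so each carbon holds oxygen and nitrogen at once. The reaction as drawn is `N[CH:5]([OH:3])[C:6](O)(O)[NH2:2]>>N[CH:5]([NH2:2])[C:6](O)(O)[OH:3]`. Set the two sides against each other, atom by atom. On the right C5 holds two amino groups and C6 three hydroxyl groups: O3 and N2 have traded places. Two bonds form, C5-N2 and C6-O3. Two bonds break, C5-O3 and C6-N2. In the transition state the reacting atoms form a ring of four atoms. The drawing stops there. It is silent on where the transition state lies on the path, and on whether these four bonds change together or one after the other, and those are the claims to test.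

Two conventions apply from here on. The level is B3LYP-D3(BJ)/def2-SVP in the gas phase and the energies are given in electronic energy, unless something else is named; a barrier is counted from the minimum at the reactant end of the path. By bond order is meant the Wiberg bond order in the IAO basis.

Where do C5-O3 and C6-N2, the two bonds that must break, stand on the way up? At 26% of the stretch of the path in which the bonds change the electronic energy at B3LYP-D3(BJ)/def2-SVP in the gas phase is 64.4 kcal/mol above the minimum at the reactant end of the path, with C5-N2 at 2.20 Å (bond order 0.09), C6-O3 at 2.34 Å (0.03), C5-O3 at 1.60 Å (0.81), C6-N2 at 2.11 Å (0.55).

Where, then, does the transition state with C5, O3, C6 and N2 in its ring lie? The transition state comes at 44% of the stretch of the path in which the bonds change. How high is the saddle point that holds those four atoms, C5, O3, C6 and N2? The calculation has a barrier of 89.4 kcal/mol in electronic energy above the minimum at the reactant end of the path at B3LYP-D3(BJ)/def2-SVP in the gas phase. A sceptic asks for a second figure, and there is a barrier of 92.5 kcal/mol in electronic energy above the minimum at the reactant end of the path at ωB97M-V/def2-TZVP//B3LYP-D3(BJ)/def2-SVP in the gas phase. How far have the bonds at C5 and C6 moved at that saddle point, by bond order? The four forming and breaking bonds have made 48% of their change in bond order at the transition state, on average: by that measure (under 40% early, over 60% late) it is central; where it lies on the way, in per cent of the stretch, is another measure.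

What has become of C5-N2 and C5-O3 beyond it? At 50% of the stretch of the path in which the bonds change the electronic energy at B3LYP-D3(BJ)/def2-SVP in the gas phase is 86.9 kcal/mol above the minimum at the reactant end of the path, with C5-N2 at 1.86 Å (bond order 0.58), C6-O3 at 2.24 Å (0.19), C5-O3 at 1.96 Å (0.28), C6-N2 at 2.29 Å (0.15). The point at 50% of that stretch is not the path's end: its energy stands 92.1 kcal/mol above the minimum at the product end of the path. Overall, the calculation finds a reaction energy in electronic energy between the minima at the two ends of the path at B3LYP-D3(BJ)/def2-SVP in the gas phase that comes to -5.2 kcal/mol.

Do the four bonds change together or one after the other? Along the path C5-O3 changes before C6-O3, and along the path C6-O3 lags behind C6-N2.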